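I begin with what is drawn: `CN([CH2:2]C[C@H](COc1ccc(c(F)c1)C#N)O)S(=O)(=O)c1c(Cl)cc(cc1)Cl.[N:5]1(C(c2c(C1=O)cccc2)=O)[O:7]>>[C@@H](COc1cc(c(C#N)cc1)F)(O)C[CH:2]N(S(=O)(c1ccc(Cl)cc1Cl)=O)C.O=C1[N:5]([OH:7])C(=O)c2c1cccc2`.

This is a hydrogen atom transfer to the phthalimide N-oxyl radical.

On the left, C2 is a chain carbon bonded to the sulfonamide nitrogen. That nitrogen bears a methyl group and the dichlorophenyl sulfonyl group. C2 carries H2. Further along the chain stand a hydroxyl group and an aryl ether with a cyano group and a fluorine on its ring. The other reactant is the phthalimide oxyl, with O7 on the ring nitrogen N5. C2-H2 breaks. H2-O7 forms. So H2 moves from carbon to oxygen, and C2 is left as a radical carbon.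

Before any number, I take a forecaster's reasoning. The forecaster had the drawings, the bonds that change, the method and what was asked, and no number. The forecaster reasoned that the nitrogen lone pair could help the radical at C2. It reasoned that the sulfonyl group would draw that lone pair away. The forecaster expected the C2-H2 bond to stay somewhat stronger than the oxygen-hydrogen bond of the product. The forecaster argued that a slightly uphill step would add to the intrinsic barrier of a transfer between carbon and oxygen. Polar assistance should be weak, since the sulfonyl group would make the carbon less hydridic. The forecaster thought that contacts through the hydroxyl group and the aryl ether might be partly lost at the transition state. The forecaster inferred a figure for the barrier from these points. The forecaster reasoned that an uphill step should have a slightly late transition state. It expected C2-H2 to be stretched and H2-O7 to be the shorter of the two, since bonds to oxygen should be shorter by nature.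

Now the calculation, one item at a time. The source of geometries and energies is a neural network potential named OrbMol v2. The potential imitates ωB97M-V/def2-TZVPD. A small network taught on like steps at the potential's target DFT level corrected the electronic energies. Gas-phase electronic energy is meant, counted from the complex of the two partners.

Height comes next. The step needs a barrier of 22.9 kcal/mol. The blind guess of 15.0 kcal/mol for the barrier lies 7.9 kcal/mol under the calculated value. Only one starting conformer and arrangement of the partners was followed.

Then I weigh the two sides against each other. The step comes with an energy change of 9.8 kcal/mol, from the first minimum to the last, where the products lie together as one complex.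

Now geometry, and I commit to the bond that breaks. In the calculation I find C2-H2 at 1.09 Å at the reactant end of the path and C2-H2 at 1.30 Å in the transition state. The forecast of 1.32 Å for C2-H2 is 0.02 Å longer than the calculated value.

The oxyl side comes next. The optimised structures give N5-O7 of length 1.25 Å in the path's first minimum, N5-O7 at 1.33 Å at the saddle and N5-O7 at 1.36 Å at the end of the path.

Last, the bond that forms. The product shows H2-O7 measuring 0.98 Å at the path's end, and the saddle point shows H2-O7 at 1.28 Å in the transition state. The guess of 1.19 Å for H2-O7 is 0.09 Å shorter than the calculated value. Zero-point energy is not part of the electronic energies, while a hydrogen moves in this step.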